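`Cl[C:7]#[N+:8][O-:3].COC[C:2](C(=O)OC)=[CH2:5]>>COC[C@@:2]1(C(=O)OC)[C:7](Cl)=[N:8][O:3][CH2:5]1`

`[CH:7]#[N+:8][O-:3].COC[C:2](C(=O)OC)=[CH2:5]>>COC[C@:2]1(C(=O)OC)[CH:7]=[N:8][O:3][CH2:5]1`

Each of the two reactions drawn here, read from left to right, is a 1,3-dipolar cycloaddition of a nitrile oxide to an alkene.

The single change between the two structures is on C7, the carbon of the nitrile oxide: the chloro member has a chlorine atom there, the hydrogen member a hydrogen atom. Everything else is shared. In both nitrile oxides C7 is triply bonded to N8, and N8 carries O3, with a positive charge drawn on N8 and a negative charge on O3. The alkene is the same molecule in both members: C5 is a terminal methylene, double-bonded to C2, and C2 bears a methyl ester and a methoxymethyl group. Two bonds form, C7-C2 and O3-C5, and no bond is drawn as breaking. C2-C5 drops to a single bond, and C7-N8 ends up drawn as a double bond. The changed group stands directly on C7, an atom that gains a new bond. Each product is a five-membered ring running C2, C7, N8, O3, C5 and back to C2, with the charges gone. C2 is now a ring carbon holding both the ester and the methoxymethyl group, and C7 keeps its chlorine atom in the chloro member and its hydrogen atom in the hydrogen member.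

The barriers are given in electronic energy, in the gas phase; the energies at both levels rest on the geometries optimised at B3LYP-D3(BJ)/def2-SVP; for either member a barrier is the height above the separated molecules; gaps of 1.0 kcal/mol or less are left uncalled.

The barriers at B3LYP-D3(BJ)/def2-SVP are 3.9 kcal/mol for the chloro member and 10.4 kcal/mol for the hydrogen member; the chloro member's is the lower by 6.5 kcal/mol.

At ωB97M-V/def2-TZVP the barrier is 8.9 kcal/mol for the chloro member and 14.4 kcal/mol for the hydrogen member, a gap of 5.5 kcal/mol with the chloro member as the lower.

Between B3LYP-D3(BJ)/def2-SVP and ωB97M-V/def2-TZVP the two barriers move by +5.0 kcal/mol (the chloro member) and +4.0 kcal/mol (the hydrogen member); with its sign, as the hydrogen member's barrier less the chloro member's, the gap reads +6.5 kcal/mol and then +5.5 kcal/mol: a move of 1.0 kcal/mol.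

With 781 pairs of 884 reactions of this class counted, by size, the median move is 4.8 kcal/mol for a barrier and 0.3 kcal/mol for a gap, and eight gaps of ten move by 0.6 kcal/mol or less; counted over the 445 pairs whose gap is called at B3LYP-D3(BJ)/def2-SVP: the same order at ωB97M-V/def2-TZVP in 409, the other order in none, too close to call in 36; the count takes in this pair too.

Turning to a further pair of the class, take the gap at B3LYP-D3(BJ)/def2-SVP as the estimate of the gap at ωB97M-V/def2-TZVP, usually to within 0.6 kcal/mol; a single barrier is another matter: its median move, 4.8 kcal/mol, is at least twice the gap's, 0.3 kcal/mol; none of these numbers says how accurate either level is.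

Worked on this pair: a move of 1.0 kcal/mol, beyond the allowance of 0.6 kcal/mol; the chloro member has the lower barrier at B3LYP-D3(BJ)/def2-SVP and at ωB97M-V/def2-TZVP alike: the order holds.

How often such an estimate holds was counted on some computed cases of the class; for further cases it may hold less often.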